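Notes to self, one change in a pair. The shared partner `C[N-:8][N+:7]#[C:3]C(F)(F)F` has a trifluoromethyl group on C3 and a methyl group on N8. The other partner is a terminal alkene, `[CH2:6]=[CH:1]O[Si](C)(C)C` in the trimethylsiloxy member and `[CH2:6]=[CH:1]C(OC)OC` in the dimethoxymethyl member. Its bare methylene end is C6, and the varied group stands on C1. In the trimethylsiloxy member an oxygen is bonded straight to C1; in the dimethoxymethyl member a carbon bearing two methoxy groups is. The reaction as drawn for the trimethylsiloxy member is `C[N-:8][N+:7]#[C:3]C(F)(F)F.C[Si](C)(C)O[CH:1]=[CH2:6]>>C[Si](C)(C)O[C@H:1]1[C:3](C(F)(F)F)=[N:7][N:8](C)[CH2:6]1`. C3-C1 forms and N8-C6 forms, and the product `CN1C[C@@H](O[Si](C)(C)C)C(C(F)(F)F)=N1` carries a five-membered ring. So the change sits directly on an atom that gains a bond.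

The forecaster reasoned that the trifluoromethyl group on C3 would make this partner electron-poor. The forecaster expected the barrier to depend mainly on how electron-rich the alkene would be. It reasoned that the oxygen lone pair would conjugate with the double bond and raise the occupied frontier orbital of the alkene. It thought the acetal carbon would offer no such conjugation. It judged the regiochemistry mismatched for the oxygen-bearing alkene, with part of the electronic advantage lost. It expected the trimethylsiloxy member to have the lower barrier, and it guessed a gap kept down by that mismatch.

For the energies, energies are given in electronic energy at ωB97M-V/def2-TZVP//B3LYP-D3(BJ)/def2-SVP in the gas phase and a barrier is counted from the separated molecules, unless something else is named. The blind forecast that the trimethylsiloxy member would have the lower barrier does not hold: the barrier in electronic energy above the separated molecules at ωB97M-V/def2-TZVP//B3LYP-D3(BJ)/def2-SVP in the gas phase for the dimethoxymethyl member, 4.8 kcal/mol, is lower than that for the trimethylsiloxy member, 10.3 kcal/mol. On the size of the gap, the blind forecast of 2.0 kcal/mol for the gap by which the trimethylsiloxy member would lie below the other, both barriers taken in electronic energy above the separated molecules at ωB97M-V/def2-TZVP//B3LYP-D3(BJ)/def2-SVP in the gas phase, came out 7.5 kcal/mol too large. With the group on C1 swapped, the barrier in electronic energy above the separated molecules at ωB97M-V/def2-TZVP//B3LYP-D3(BJ)/def2-SVP in the gas phase of the dimethoxymethyl member lies 5.5 kcal/mol below that of the trimethylsiloxy member.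

Now the transition states, where charges are IAO charges and bond orders are Wiberg bond orders in the IAO basis, at B3LYP-D3(BJ)/def2-SVP. The transition state is early in both members. Start at C1, the carbon with the group, and its new bond. C3-C1 at the transition state of the trimethylsiloxy member, 2.25 Å, is shorter than that bond at the transition state of the dimethoxymethyl member, 2.37 Å. Then the methylene end, N8-C6 at the transition state of the dimethoxymethyl member, 2.43 Å, is shorter than that bond at the transition state of the trimethylsiloxy member, 2.52 Å. Within the dimethoxymethyl member, C3-C1 and N8-C6 are about equally far along at the transition state of the dimethoxymethyl member.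

Next, the three carbons, starting again at the carbon with the group. At C1, the charge on C1 at the transition state of the dimethoxymethyl member, -0.16 e, is more negative than that at the transition state of the trimethylsiloxy member, 0.08 e. At C6, the charge on C6 at the transition state of the trimethylsiloxy member, -0.35 e, is more negative than that at the transition state of the dimethoxymethyl member, -0.28 e. At C3, the charge on C3 at the transition state of the trimethylsiloxy member, -0.07 e, and that at the transition state of the dimethoxymethyl member, -0.08 e, are about the same.

At the product end of the step, the reaction energy in electronic energy between the separate, relaxed molecules of the two sides at ωB97M-V/def2-TZVP//B3LYP-D3(BJ)/def2-SVP in the gas phase for the trimethylsiloxy member, -70.8 kcal/mol, is higher than that for the dimethoxymethyl member, -74.1 kcal/mol. For a second pair of barriers, the barrier in electronic energy above the separated molecules at B3LYP-D3(BJ)/def2-SVP in the gas phase for the trimethylsiloxy member, 3.7 kcal/mol, is higher than that for the dimethoxymethyl member, -0.4 kcal/mol.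

And the N8-C6 distance at the transition state, does it go along with the barrier?

In this pair the lower barrier in electronic energy above the separated molecules at ωB97M-V/def2-TZVP//B3LYP-D3(BJ)/def2-SVP in the gas phase goes with the shorter N8-C6 distance at the transition state.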